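Look at what you can read off the two rings as drawn, `CC(C)[C:2]1=[C:5](Cl)[CH2:9][O:7][C:8](=O)[CH2:3]1` and `CO[C:2]1=[C:5](Cl)[CH2:9][O:7][C:8](=O)[CH2:3]1`. Each is a six-membered ring. Chlorine sits on C5, and C2 carries the group we vary: isopropyl in one member, methoxy in the other.

What has to happen? C3-C8 breaks and C9-O7 breaks, leaving C8 and O7 to go off as carbon dioxide. C3-C2 rises to a double bond, C5-C9 rises to a double bond, C8-O7 rises to a double bond, and C2-C5 drops to a single bond. The varied group therefore stands on a reacting atom: C2 keeps its neighbours as drawn, and both of its ring bonds change order.

What would you predict from that? The forecaster reasoned that positive charge would build up over C9, C5 and C2 as O7 left. It argued that an isopropyl group on C2 would stabilize that charge only modestly. A methoxy lone pair should donate directly into the charge at C2. The forecaster judged that this gain would outweigh the stabilization of the reactant by the same group. The forecaster expected the methoxy member to have the lower barrier by a moderate margin.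

A word on the energies: unless something else is named, an energy here is an electronic energy at ωB97M-V/def2-TZVP on geometries from B3LYP-D3(BJ)/def2-SVP in the gas phase, and a barrier is counted from the reactant at its lowest located minimum. Take the direction: the blind forecast that the methoxy member would have the lower barrier holds: the barrier in electronic energy above the reactant at its lowest located minimum at ωB97M-V/def2-TZVP//B3LYP-D3(BJ)/def2-SVP in the gas phase for the methoxy member, 35.8 kcal/mol, is lower than that for the isopropyl member, 45.7 kcal/mol. As for the size of the gap, the blind forecast of 3.0 kcal/mol for the gap by which the methoxy member would lie below the other, both barriers taken in electronic energy above the reactant at its lowest located minimum at ωB97M-V/def2-TZVP//B3LYP-D3(BJ)/def2-SVP in the gas phase, came out 6.9 kcal/mol too small. What does the change on C2 do, counted from one member to the other? In the calculation, the barrier in electronic energy above the reactant at its lowest located minimum at ωB97M-V/def2-TZVP//B3LYP-D3(BJ)/def2-SVP in the gas phase of the isopropyl member lies 9.9 kcal/mol above that of the methoxy member.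

Now the transition states. Bond orders are Wiberg bond orders in the IAO basis, at B3LYP-D3(BJ)/def2-SVP. C3 is bonded directly to C2. How far has C3-C8 come? The share of its change in bond order that C3-C8 has made at the transition state of the isopropyl member, 34%, is larger than that at the transition state of the methoxy member, 25%. C9 is bonded to C5, and C5 to C2. What about C9-O7? The share of its change in bond order that C9-O7 has made at the transition state of the methoxy member, 70%, and that at the transition state of the isopropyl member, 71%, are about the same. Now compare the two bonds inside each member: C9-O7 is further along than C3-C8 at the transition state of the methoxy member, and at the transition state of the isopropyl member, C3-C8 is less advanced than C9-O7.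

Take both breaking bonds at once: the mean share of their change in bond order that the two breaking bonds have made at the transition state of the methoxy member, 47%, is smaller than that at the transition state of the isopropyl member, 53%. How evenly do they change? The synchronicity at the transition state of the methoxy member, 0.53, is smaller than that at the transition state of the isopropyl member, 0.65. And where on the path do these saddle points stand? The transition state is central in both members.

Where does the step end? It ends at the diene `C=C(Cl)C(=C)C(C)C` or `C=C(Cl)C(=C)OC`, plus carbon dioxide. For the two sides of the reaction, the reaction energy in electronic energy between the separate, relaxed molecules of the two sides at ωB97M-V/def2-TZVP//B3LYP-D3(BJ)/def2-SVP in the gas phase for the isopropyl member, 3.4 kcal/mol, is higher than that for the methoxy member, -3.0 kcal/mol. Back to the barriers in the calculation: the barrier in electronic energy above the reactant at its lowest located minimum at B3LYP-D3(BJ)/def2-SVP in the gas phase for the methoxy member, 32.5 kcal/mol, is lower than that for the isopropyl member, 40.0 kcal/mol.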